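`CC(=O)/[CH:5]=[N+:8](/C)[O-:1].O=C[CH:6]=[CH2:7]`

C5-C7 and O1-C6 are the two bonds you have to make in `CC(=O)/[CH:5]=[N+:8](/C)[O-:1].O=C[CH:6]=[CH2:7]>>CC(=O)[C@@H:5]1[N:8](C)[O:1][C@H:6](C=O)[CH2:7]1`. The step drawn here, read from left to right, is a 1,3-dipolar cycloaddition of a nitrone to an alkene. And what has to give way on the left side? C5-N8 drops to a single bond, and C7-C6 drops to a single bond. Now, what are the two molecules you start from? The first is the nitrone: C5 carries a hydrogen and an acetyl group, N8 carries a methyl group and the formal positive charge, and O1, bonded to N8, carries the formal negative charge. Its partner is an alkene: C6 bears a hydrogen and a formyl group, and C7 is a methylene end. What do you have on the right side? One neutral molecule, with a five-membered ring of C5, N8, O1, C6 and C7, in that order, closed by the bond from C7 to C5. Which groups stand where on that ring? The acetyl group is on C5, next to N8 with its methyl group; the formyl group is on C6, next to O1; and C7 is the methylene carbon between C5 and C6. C5 and C6 are both stereocentres as drawn. Reaction energies are differences between the separate, relaxed molecules of the two sides; one set of geometries, optimised at B3LYP-D3(BJ)/def2-SVP, serves both levels; electronic energies in the gas phase are used throughout. The reaction energy of this step is -29.4 kcal/mol at M06-2X/def2-TZVP, -31.0 kcal/mol at ωB97M-V/def2-TZVP; the shift is -1.6 kcal/mol. Among the 482 steps counted for this class, shifts run from -2.5 kcal/mol to -0.8 kcal/mol in eight cases of ten, with a median of -1.6 kcal/mol; this step is among those counted and lies inside that span. With a further step of this class in hand, the reaction energy at ωB97M-V/def2-TZVP is estimated as the one at M06-2X/def2-TZVP less 1.6 kcal/mol, with a margin of 0.9 kcal/mol, that span's farthest reach from its median; that margin is on the change of level alone. On this step -29.4 kcal/mol less 1.6 kcal/mol gives -31.0 kcal/mol, which is the value computed at ωB97M-V/def2-TZVP to the tenth.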